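Which groups sit on the reacting atoms of `[CH:7]#[N+:9][O-:4].COC(=O)[C:8]1=[CH:3]CCC1=O>>COC(=O)[C@:8]12C(=O)CC[C@H:3]1[CH:7]=[N:9][O:4]2`? The open-chain reactant, `[CH:7]#[N+:9][O-:4]`, has its three heavy atoms bonded in the order C7, N9, O4. C7 carries one hydrogen and no other group, and C7-N9 is drawn as a triple bond. N9 bears a formal positive charge and O4 a formal negative charge.

What stands on the other side? The ring reactant, `COC(=O)[C:8]1=[CH:3]CCC1=O`, is a ring of five atoms, and C3 and C8 are its two alkene carbons. C8 carries the ester group and is also bonded to the ketone carbon of the ring. C3 carries one hydrogen and is bonded to a ring methylene. Both carbonyl groups are thus attached at C8, and neither is attached at C3.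

Which bonds must change to reach the product, `COC(=O)[C@@:8]12[O:4][N:9]=[CH:7][C@@H:3]1CCC2=O`? In that structure C7 is bonded to C3 and O4 is bonded to C8, so two bonds form: C7-C3 and O4-C8. C7-N9 drops to a double bond, and C3-C8 drops to a single bond. N9-O4 is drawn single on both sides, and the product bears no formal charges.

Where does each end of the chain land? The oxygen end, O4, lands on the carbon with the ester group and the ketone neighbour. The carbon end, C7, lands on the carbon that bears hydrogen. C8 ends up bonded to the ester carbon, the ketone carbon, C3 and O4. C3 keeps its hydrogen and is bonded to C7, C8 and the ring methylene.

What skeleton results? C8, C3, C7, N9 and O4 make up a new ring, which shares C3-C8 with the carbon ring. The ketone and the ester group remain as drawn, C7 keeps its hydrogen, and C3 and C8 are both stereocentres in the product.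

What does the path pass through? At the transition state the reacting atoms form a ring of five atoms: C7, C3, C8, O4 and N9.

How high is this saddle point?

Each number in a solvent rests on single points at the gas-phase geometries, in electronic energy at B3LYP-D3(BJ)/def2-SVP, and is set against the gas phase; the barrier is counted from the complex of the two partners; up to 0.5 kcal/mol counts as about the same. For this step the calculation finds a barrier of 13.2 kcal/mol in the gas phase.

In acetonitrile the conductor-like model raises the barrier by 0.1 kcal/mol and SMD lowers it by 0.2 kcal/mol: both count as about the same as in the gas phase. In toluene the conductor-like model raises the barrier by 0.1 kcal/mol and SMD raises it by 0.3 kcal/mol: both count as about the same as in the gas phase. In the conductor-like model the barrier comes out about the same in acetonitrile and in toluene: 0.0 kcal/mol apart.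

By charge is meant the IAO charge. The labelled atoms are, as drawn, C7, N9 and O4 of the open chain and C3 and C8 of the ring alkene; at them C7-C3 and O4-C8 form, C7-N9 drops to a double bond and C3-C8 drops to a single bond. The labelled atoms bear 0.20 e less charge, whatever its sign, at the transition state than at the reactant end of the path. Of every 100 steps computed alike whose labelled atoms bear over 0.10 e less charge, signs aside, at the transition state, acetonitrile in the conductor-like model lowers the barrier in 31, leaves it about the same in 35 and raises it in 34: this step is one of the 35 with about the same barrier; in SMD acetonitrile leaves this step's barrier about the same.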